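In `O=C[C:10](/[CH:4]=[CH:2]\[CH:3]=[CH2:1])=[C:8]=[O:5]>>O=C[C:10]1=[CH:4][CH:2]=[CH:3][CH2:1][C:8]1=[O:5]`, the groups at the reacting atoms can be read off directly. C8 is the central carbon of a ketene unit: it carries O5 by a double bond and C10 by a double bond, and it bears no hydrogen. C10, its neighbour, carries two substituents: a formyl group, whose carbon lies outside the reacting set, and the four-carbon chain that begins at C4. That chain runs C4, C2, C3, C1, with double bonds between C4 and C2 and between C3 and C1, and it ends in the methylene C1. C4, C2 and C3 each bear one hydrogen. As drawn, C10 and C3 stand on the same side of the C4-C2 double bond.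

As drawn, from left to right, this step is a six-electron ring closure of a dienylketene to a cyclohexa-2,4-dienone.

The one bond that forms is C8-C1, between the ketene carbon and the methylene end of the chain. It joins the two ends of the path C8, C10, C4, C2, C3, C1. The remaining changes run along that path. C3-C1 drops to a single bond, and C2-C3 rises to a double bond. C4-C2 drops to a single bond, and C10-C4 rises to a double bond. C8-C10 drops to a single bond. No hydrogen changes its atom, and the formyl group stays on C10. The product `O=C[C:10]1=[CH:4][CH:2]=[CH:3][CH2:1][C:8]1=[O:5]` has a new six-membered carbon ring: C1 is now its ring methylene, bonded to C3 and C8; C8 is a ring ketone carbon bearing O5; and C10 is a ring alkene carbon that carries the formyl group.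

Barriers from the reactant at its lowest located minimum, in electronic energy, in the gas phase, on geometries optimised at B3LYP-D3(BJ)/def2-SVP. -1.8 kcal/mol: by so much this step's barrier moves from B3LYP/def2-SVP, 10.6 kcal/mol, to B3LYP-D3(BJ)/def2-SVP, 8.8 kcal/mol. Eight of ten of the 66 steps of its class computed alike show a move between -3.5 kcal/mol and -1.3 kcal/mol, with a median of -1.8 kcal/mol: this step lies inside that span. What to allow for on a next step of this class computed alike: 1.7 kcal/mol around the barrier at B3LYP/def2-SVP with the class's median added, as in eight of ten or more of these steps. On this step itself 10.6 kcal/mol with the median added gives 8.8 kcal/mol, 0.0 kcal/mol from the 8.8 kcal/mol at B3LYP-D3(BJ)/def2-SVP: within that allowance; without the median added the miss is 1.8 kcal/mol; this step is itself among the 66 steps counted.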